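`COC(OC)[C:8](=[CH2:1])[CH2:9][S:4][C:5]#[N:6]`

One group separates these two molecules, and it sits on C8: a dimethoxymethyl group in `C=C(CSC#N)C(OC)OC`, a (methoxycarbonyl)methyl group in `C=C(CSC#N)CC(=O)OC`. Nothing else in the two structures differs. Before asking what that group does, a sceptic wants to see the step itself. The dimethoxymethyl member is drawn as `COC(OC)[C:8](=[CH2:1])[CH2:9][S:4][C:5]#[N:6]>>COC(OC)[C:8]([CH2:1][N:6]=[C:5]=[S:4])=[CH2:9]`, and the (methoxycarbonyl)methyl member as `COC(=O)C[C:8](=[CH2:1])[CH2:9][S:4][C:5]#[N:6]>>COC(=O)C[C:8]([CH2:1][N:6]=[C:5]=[S:4])=[CH2:9]`.

Reading the drawings, N6-C1 forms and S4-C9 breaks. C8-C1 drops to a single bond, C9-C8 rises to a double bond, C5-N6 drops to a double bond, and C5-S4 rises to a double bond. At the transition state the reacting atoms form a ring of six atoms: C1, C8, C9, S4, C5 and N6. C8 neither forms nor breaks a bond as drawn, but it stands next to C1 and to C9, the two carbons where the drawn bonds change. The varied group hangs on the ring, one atom away from both of those events.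

Four things have to be known. Does the change touch the barrier? How far has each bond come at the transition state in each member? Where on the path does that transition state stand? And where does the step end?

Any barrier needs its terms stated: the level is ωB97M-V/def2-TZVP//B3LYP-D3(BJ)/def2-SVP in the gas phase and the energies are given in electronic energy, unless something else is named; a barrier is counted from the reactant at its lowest located minimum. For the change of group, the calculation reports that going from the (methoxycarbonyl)methyl member to the dimethoxymethyl member lowers the barrier in electronic energy above the reactant at its lowest located minimum at ωB97M-V/def2-TZVP//B3LYP-D3(BJ)/def2-SVP in the gas phase by 1.8 kcal/mol, from 28.7 kcal/mol to 26.9 kcal/mol.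

A barrier is a single number, and it is silent on structure. The transition states have to be inspected bond by bond. How far a bond has come needs a yardstick: by bond order is meant the Wiberg bond order in the IAO basis, at B3LYP-D3(BJ)/def2-SVP. Take S4-C9, the bond that breaks, then N6-C1, the bond that forms. Do the lengths or the shares of change differ between the members? In the optimised structures, the two members are about the same in the N6-C1 distance, the S4-C9 distance, the share of its change in bond order that N6-C1 has made and the share of its change in bond order that S4-C9 has made, all at the transition state.

Which of the two bonds is further along within each member? The calculation settles this member by member: S4-C9 is further along than N6-C1 at the transition state of the dimethoxymethyl member, and at the transition state of the (methoxycarbonyl)methyl member, S4-C9 is further along than N6-C1.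

Where on the path do these structures stand? Computed bond changes place them plainly: the transition state is central in both members.

Where does the step end? For the two products, the calculation has it that the reaction energy in electronic energy between the reactant and the product, each at its lowest located minimum at ωB97M-V/def2-TZVP//B3LYP-D3(BJ)/def2-SVP in the gas phase for the (methoxycarbonyl)methyl member, -4.0 kcal/mol, and that for the dimethoxymethyl member, -3.6 kcal/mol, are about the same.

One check remains, on the method behind the energies. Taken from the geometry's own calculation, the barrier in electronic energy above the reactant at its lowest located minimum at B3LYP-D3(BJ)/def2-SVP in the gas phase for the dimethoxymethyl member, 18.7 kcal/mol, is lower than that for the (methoxycarbonyl)methyl member, 19.9 kcal/mol.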